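Notes to self on the ring opening `[H]/[C-:1]=[C:8]1\C[NH:3][C:9](=[NH2+])[C@@:7]1(C)N>>C/[C:7](N)=[C:9](/N)[NH:3]C[C:8]#[CH:1]`.

Start with what sits where in the reactant `[H]/[C-:1]=[C:8]1\C[NH:3][C:9](=[NH2+])[C@@:7]1(C)N`. The ring has five members. C8 is a ring carbon that carries the exocyclic double bond to C1, and C1 bears one hydrogen and the formal negative charge. Next to C8 in the ring is C7, a quaternary carbon with a methyl group and an amino group on it. C7 is bonded to C9, the amidinium carbon, which holds the exocyclic iminium nitrogen with the formal positive charge and the ring nitrogen N3. N3 bears a hydrogen and is linked through a methylene group back to C8. The molecule as a whole is neutral, with the two formal charges on opposite sides of the ring.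

Now the product `C/[C:7](N)=[C:9](/N)[NH:3]C[C:8]#[CH:1]`. It is an open chain. C7-C8 breaks, which is the only bond drawn as cut. C8-C1 rises to a triple bond, giving a terminal alkyne that still hangs on the methylene group next to N3. The bond from C9 to the iminium nitrogen drops to a single bond, and C9-C7 rises to a double bond, with amino groups on both of its carbons and the methyl group still on C7. No formal charges are left in the drawing.

Questions to carry along the path. Where in the stretch of bond changes does the transition state lie? How long is C7-C8 there, and how much bond order does it keep? How high is the top, and where does the energy stand once the ring is open?

Conventions before any numbers: energies are given in electronic energy at B3LYP-D3(BJ)/def2-SVP in the gas phase, unless something else is named, and a barrier is counted from the minimum at the reactant end of the path. Also, the bond orders are of Wiberg's kind, in the IAO basis.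

On the overall shape, the path runs in one stage. As for the location of the saddle point, the transition state lies at 40% of the stretch of the path in which the bonds change, and judged by how far the bond changes have come, the transition state is central.

The thing to look at in the molecule at that place is the gap between the quaternary carbon and the alkylidene carbon. The calculation gives that 40% into the stretch of the path in which the bonds change, the electronic energy at B3LYP-D3(BJ)/def2-SVP in the gas phase stands at 10.2 kcal/mol above the minimum at the reactant end of the path; C7-C8 is 1.97 Å long (bond order 0.44). On the progress of that bond, C7-C8 is half changed at 40% of the stretch of the path in which the bonds change.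

For the height of the top, the calculation gives a barrier of 10.2 kcal/mol in electronic energy above the minimum at the reactant end of the path at B3LYP-D3(BJ)/def2-SVP in the gas phase. A single-point energy on the same geometries gives a barrier of 14.0 kcal/mol in electronic energy above the minimum at the reactant end of the path at ωB97M-V/def2-TZVP//B3LYP-D3(BJ)/def2-SVP in the gas phase.

Next, look at the end of the stretch, where the two carbons belong to the two ends of a chain, and ask what remains between them and where the energy has settled. The calculation gives that 99% into the stretch of the path in which the bonds change, the electronic energy at B3LYP-D3(BJ)/def2-SVP in the gas phase stands at -3.3 kcal/mol above the minimum at the reactant end of the path; C7-C8 is 2.56 Å long (bond order 0.05).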